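Let's begin at the reactant end of the path, with the open-chain molecule on the left of this reaction: `C[C:2](/[CH:8]=[N:9]/Cc1ccccc1)=[N+:1]=[N-:5]>>C[c:2]1[cH:8][n:9](Cc2ccccc2)[n:5][n:1]1`. As drawn, from left to right, this step is a ring closure of an alpha-diazoimine to a 1,2,3-triazole.

Now read the left side with me. What is attached to C2? A methyl group, the diazo unit through N1, and C8. N1 carries the formal plus charge, and N5, at the tip of the chain, carries the formal minus charge. C8 is double-bonded to N9, and N9 carries the benzyl group. Can you see the chain? Follow it from N5 through N1, C2 and C8 to N9.

Now read the right side. The product holds a five-membered ring and no formal charges. What has to happen to get there? N9 and N5 are unbonded on the left and bonded on the right, so N9-N5 forms. That is the one new bond, and no bond breaks as drawn. In the ring as drawn, C8-C2 gains double-bond character, and N9-C8 and C2-N1 each drop to a single bond.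

Three things are open for you. How high is the climb? Where does the transition state lie? And how many stages does the path have? The path runs in one stage.

For the numbers from here on, energies are given in electronic energy at B3LYP-D3(BJ)/def2-SVP in the gas phase, unless something else is named, and a barrier is counted from the minimum at the reactant end of the path. Also, by bond order is meant the Wiberg bond order in the IAO basis, by charge the IAO charge.

Keep your eye on the new bond as we walk the path. Take N9 and N5, the pair joined on the right: 2% into the stretch of the path in which the bonds change, the electronic energy at B3LYP-D3(BJ)/def2-SVP in the gas phase stands at 5.4 kcal/mol above the minimum at the reactant end of the path; N9-N5 is 2.62 Å long (bond order 0.14).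

Where does the transition state lie? The transition state lies at 30% of the stretch of the path in which the bonds change. Judged by how far the bond changes have come, the transition state is early.

And how high is it? The climb comes out as a 6.9 kcal/mol barrier in electronic energy above the minimum at the reactant end of the path at B3LYP-D3(BJ)/def2-SVP in the gas phase. Next to that stands an 8.8 kcal/mol barrier in electronic energy above the minimum at the reactant end of the path at ωB97M-V/def2-TZVP//B3LYP-D3(BJ)/def2-SVP in the gas phase.

At what point does N9-N5 reach the midpoint of its change? N9-N5 reaches half of its change at 62% of the stretch of the path in which the bonds change.

Look once more at N9-N5: 98% into the stretch of the path in which the bonds change, the electronic energy at B3LYP-D3(BJ)/def2-SVP in the gas phase stands at 15.1 kcal/mol below the minimum at the reactant end of the path; N9-N5 is 1.44 Å long (bond order 1.16). The point at 98% of that stretch is not the path's end: its energy stands 11.0 kcal/mol above the minimum at the product end of the path. The step as a whole has a -26.1 kcal/mol reaction energy in electronic energy between the minima at the two ends of the path at B3LYP-D3(BJ)/def2-SVP in the gas phase.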